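`C[N:3](O)[CH2:8][C:5](C)(C)[C:6](=O)O`

Take the molecule at the reactant end of the path, where every bond stands as drawn. It is a carboxylic acid, and its carboxyl carbon C6 is bonded to C5, a carbon that also carries two methyl groups. The fourth neighbour of C5 is the methylene carbon C8, and C8 is bonded to the nitrogen N3, which bears a methyl group and a hydroxyl group. So the chain runs from the nitrogen through C8 and C5 to the acid carbon, with N3 and C6 at its two ends.

The step as drawn is `C[N:3](O)[CH2:8][C:5](C)(C)[C:6](=O)O>>C[C:5](C)=[CH2:8].C[N:3](O)[C:6](=O)O`. Two molecules stand on the right: the alkene `[CH2:8]=[C:5](C)C` and `C[N:3](O)[C:6](=O)O`, in which the nitrogen has the carboxyl carbon as its neighbour. Reading the drawing the way one reads a planned disconnection, N3-C6 forms, while C5-C6 breaks and C8-N3 breaks. That makes one bond formed and two broken, and C5-C8 rises to a double bond. The nitrogen has traded its partner C8 for C6, and the one chain has become two molecules. All of this takes place among four atoms: N3, C8, C5 and C6.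

Three things are open for anyone weighing up this step. Does the path run in one stage or in several? Do the three bonds change together or one after the other? Where does the transition state lie, and how high does it stand?

Energies and bond orders need a footing. In this account, barriers are counted from the minimum at the reactant end of the path; unless something else is named they are given in electronic energy, in the gas phase, at B3LYP-D3(BJ)/def2-SVP. Wherever a bond is graded, by bond order is meant the Wiberg bond order in the IAO basis.

Start with the shape of the whole route: the path runs in one stage. Now take each of the three bonds that carry the nitrogen across. N3-C6 reaches half of its change at 47% of the stretch of the path in which the bonds change; C5-C6 reaches half of its change at 69% of that stretch; C8-N3 reaches half of its change at 68% of that stretch.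

Next comes the top of the climb. The transition state comes at 71% of that stretch, and judged by how far the bond changes have come, the transition state is late. There the reacting atoms N3, C6, C5 and C8 form a ring of four atoms, and the three bonds in question are all edges of that ring. At 71% of the stretch of the path in which the bonds change the electronic energy at B3LYP-D3(BJ)/def2-SVP in the gas phase is 63.3 kcal/mol above the minimum at the reactant end of the path, with N3-C6 at 1.54 Å (bond order 0.81), C5-C6 at 2.02 Å (0.40), C8-N3 at 2.01 Å (0.40).

The height of that ring structure is what a practical reader looks for. The calculation puts the step at a 63.3 kcal/mol barrier in electronic energy above the minimum at the reactant end of the path at B3LYP-D3(BJ)/def2-SVP in the gas phase, next to a 67.5 kcal/mol barrier in electronic energy above the minimum at the reactant end of the path at ωB97M-V/def2-TZVP//B3LYP-D3(BJ)/def2-SVP in the gas phase.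

Further along, stay with the same three edges of the ring. At 99% of the stretch of the path in which the bonds change the electronic energy at B3LYP-D3(BJ)/def2-SVP in the gas phase is 32.9 kcal/mol above the minimum at the reactant end of the path, with N3-C6 at 1.39 Å (bond order 1.06), C5-C6 at 2.54 Å (0.02), C8-N3 at 2.38 Å (0.02). The point at 99% of that stretch is not the path's end: its energy stands 23.4 kcal/mol above the minimum at the product end of the path. The step carries a 9.5 kcal/mol reaction energy in electronic energy between the minima at the two ends of the path at B3LYP-D3(BJ)/def2-SVP in the gas phase.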